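In the step `C[C:7](=[O:2])[N:4](CC#N)[Si:8](C)(C)C>>C/[C:7]([O:2][Si:8](C)(C)C)=[N:4]\CC#N`, which bonds have to be made and broken, between which labelled atoms, and what stands at those atoms on each side?

The step drawn here, read from left to right, is a 1,3-shift of a silyl group from nitrogen to oxygen. Si8-O2 is the new bond on the product side, and Si8-N4 is the bond that is gone. N4-C7 rises to a double bond, and C7-O2 drops to a single bond. The reactant is an amide: C7 bears a methyl group, a double bond to O2 and a single bond to N4. N4 has three partners there: C7, Si8 of the trimethylsilyl group, and the methylene carbon of a cyanomethyl group. Si8 bears three methyl groups. The product is a silyl imidate: C7 bears a methyl group, a single bond to O2 and a double bond to N4. O2 has two partners in this molecule, C7 and Si8, and N4 has two, C7 and the methylene carbon.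

Reaction energies are differences between the reactant and the product, each at its lowest located minimum; only the level of the energy changes: the geometries are those of B3LYP-D3(BJ)/def2-SVP; electronic energies in the gas phase are used throughout. This step's reaction energy reads 3.8 kcal/mol at B3LYP-D3(BJ)/def2-SVP and 1.2 kcal/mol at ωB97M-V/def2-TZVP; the shift is -2.6 kcal/mol. Within the class, over 198 counted steps, shifts run from -2.9 kcal/mol to -1.3 kcal/mol in eight cases of ten, with a median of -1.7 kcal/mol; this step is among those counted and lies inside that span. For a further step in this class, its reaction energy at B3LYP-D3(BJ)/def2-SVP less 1.7 kcal/mol stands for the one at ωB97M-V/def2-TZVP, usually to within 1.2 kcal/mol, that span's farthest reach from its median; it is the shift's spread that the margin measures: how near either level comes to the true value is another matter. This step by the rule: 3.8 kcal/mol less 1.7 kcal/mol comes to 2.1 kcal/mol, against 1.2 kcal/mol at ωB97M-V/def2-TZVP; the difference, 0.9 kcal/mol, is inside the margin.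

How often such an estimate holds was counted on some computed cases of the class; for further cases it may hold less often.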